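`N[c:5]1[cH:6][cH:7][nH:8][c:3]1O`

Question: how does the shift of H6 from C6 to C5 in `N[c:5]1[cH:6][cH:7][nH:8][c:3]1O` run along its path, where does its transition state lie, and how high is the barrier?

The reactant is a five-membered ring of four carbons and the nitrogen N8, which carries a hydrogen. C5 bears an amino group, and its neighbour C3 bears a hydroxyl group and is bonded to N8. On the other side of C5 stands C6, which holds H6, and next to C6 comes C7 with a hydrogen of its own. With labels the step is written `N[c:5]1[cH:6][cH:7][nH:8][c:3]1O>>N[C@@H:5]1[C-:6]=[CH:7][NH:8][C+:3]1O`. As drawn, C6-H6 breaks and C5-H6 forms. C5 then has four single bonds, C6 is drawn with a negative charge and C3 with a positive charge. The three reacting atoms C5, C6 and H6 make a ring of three atoms at the transition state.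

What would one expect from the structures alone? The forecaster reasoned that the product gives up the cyclic conjugation of the ring and holds two separated charges in its place. It reasoned that the two charged carbons flank the saturated C5, so that they could not cancel through conjugation. The product was therefore expected to lie high above the reactant, and the barrier was expected to lie higher still. The forecaster argued that a hydrogen bridging two neighbouring carbons in a tight three-centre arrangement would be costly in itself. The hydroxyl group and N8 were expected to support the positive C3, but the forecaster judged that this could not pay for the losses. With so costly a product, the transition state should look like the product. The forecaster thought that the old bond to H6 would have to stretch considerably before the new one became a real bond, so that the breaking bond should change earlier. The path was expected to pass through its one transition state without any intermediate.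

Now the path itself, with two conventions in advance. Throughout, by bond order is meant the Wiberg bond order in the IAO basis, by charge the IAO charge. Further, energies are given in electronic energy at B3LYP-D3(BJ)/def2-SVP in the gas phase, unless something else is named, and a barrier is counted from the minimum at the reactant end of the path.

The place to look is the bridging hydrogen, once it stands between its two carbons. 51% into the stretch of the path in which the bonds change, the electronic energy at B3LYP-D3(BJ)/def2-SVP in the gas phase stands at 81.1 kcal/mol above the minimum at the reactant end of the path; C5-H6 is 1.25 Å long (bond order 0.48), C6-H6 is 1.34 Å long (0.39). Where is the top of the path? The calculation says that the transition state lies at 55% of the stretch of the path in which the bonds change. On its position, the blind forecast that the transition state would be late holds: judged by how far the bond changes have come, the transition state is late.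

Beyond the top, the thing to watch is again H6 and its distance to each carbon. 72% into the stretch of the path in which the bonds change, the electronic energy at B3LYP-D3(BJ)/def2-SVP in the gas phase stands at 79.2 kcal/mol above the minimum at the reactant end of the path; C5-H6 is 1.15 Å long (bond order 0.70), C6-H6 is 1.56 Å long (0.17).

Do the two bonds to H6 change one after the other? According to the calculation, C6-H6 reaches half of its change at 45% of the stretch of the path in which the bonds change, and C5-H6 reaches half of its change at 49% of that stretch. On the sequence, the blind forecast that C6-H6 would change before C5-H6 along the path stays open: the calculation does not settle it. On the shape of the path, the forecast that the path would run in one stage holds: the path has a single stage.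

How high is the climb? The calculation gives a barrier of 81.2 kcal/mol in electronic energy above the minimum at the reactant end of the path at B3LYP-D3(BJ)/def2-SVP in the gas phase. On the same geometries it gives a barrier of 79.3 kcal/mol in electronic energy above the minimum at the reactant end of the path at ωB97M-V/def2-TZVP//B3LYP-D3(BJ)/def2-SVP in the gas phase. On the height, the blind forecast of 70.0 kcal/mol for the barrier in electronic energy above the minimum at the reactant end of the path at B3LYP-D3(BJ)/def2-SVP in the gas phase came out 11.2 kcal/mol too low.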